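I start with what is drawn. The reactant is `[CH2:1]=[CH:6][CH2:9][O:13][c:5]1[cH:2][cH:10][cH:3][c:11](C(C)=O)[cH:8]1`, a benzene ring with an allyl ether oxygen O13 on C5 and an acetyl group on C11. C8 is the ring carbon between C5 and C11. The allyl chain runs O13, C9, C6, C1. In the product `[CH2:9]=[CH:6][CH2:1][C@@H:8]1[C:5](=[O:13])[CH:2]=[CH:10][CH:3]=[C:11]1C(C)=O` the chain hangs on C8 through C1. So O13-C9 breaks and C8-C1 forms. C9-C6 rises to a double bond and C6-C1 drops to a single bond. C5-O13 rises to a double bond, and C8 now bears four single bonds. The transition state has the chair shape.

How high is the climb? The forecaster reasoned that the ring's special stabilisation would be given up as C8 turns tetrahedral. It expected the new carbon-carbon bond to pay back part of that cost. The forecaster thought the acetyl group next to C8 would leave the incoming allyl end a tight approach. It also reasoned that this group would pull electron density from the ring and push the barrier up somewhat. For the reaction energy, the forecaster argued that the new carbonyl would be a gain mostly consumed by the ring's loss. It expected the product to end up somewhat below the ether.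

I fix my convention: what follows is electronic energy at ωB97M-V/def2-TZVP on geometries from B3LYP-D3(BJ)/def2-SVP in the gas phase wherever nothing else is named, with each barrier counted from the reactant at its lowest located minimum. The saddle point then stands at a barrier in electronic energy above the reactant at its lowest located minimum at ωB97M-V/def2-TZVP//B3LYP-D3(BJ)/def2-SVP in the gas phase that comes to 39.2 kcal/mol. On the height, the blind forecast of 33.0 kcal/mol for the barrier in electronic energy above the reactant at its lowest located minimum at ωB97M-V/def2-TZVP//B3LYP-D3(BJ)/def2-SVP in the gas phase lies 6.2 kcal/mol under the calculated value. The blind forecast of -5.0 kcal/mol for the reaction energy in electronic energy between the separate, relaxed molecules of the two sides at ωB97M-V/def2-TZVP//B3LYP-D3(BJ)/def2-SVP in the gas phase lies 14.2 kcal/mol under the calculated value.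

Now I change the kind of energy, one step at a time. With vibrations at rest added, going from electronic energy to electronic energy with zero-point energy at B3LYP-D3(BJ)/def2-SVP in the gas phase lowers the barrier, counted from the reactant at its lowest located minimum, by 1.4 kcal/mol. Next, going from electronic energy to enthalpy at B3LYP-D3(BJ)/def2-SVP in the gas phase lowers the barrier, counted from the reactant at its lowest located minimum, by 1.7 kcal/mol. Then comes the free energy: going from electronic energy to free energy (harmonic, 1 atm) at B3LYP-D3(BJ)/def2-SVP in the gas phase moves the barrier, counted from the reactant at its lowest located minimum, by 0.4 kcal/mol, which counts as about the same. With the soft vibrations treated differently, going from electronic energy to free energy (low modes after Grimme, 1 atm) at B3LYP-D3(BJ)/def2-SVP in the gas phase moves the barrier, counted from the reactant at its lowest located minimum, by 0.9 kcal/mol, which counts as about the same. The standard state of a free energy for dissolved species is a fixed concentration of one mole per litre in place of a fixed gas pressure. In that convention I get a barrier in free energy (harmonic, 1 M) above the reactant at its lowest located minimum at ωB97M-V/def2-TZVP//B3LYP-D3(BJ)/def2-SVP in the gas phase that comes to 38.8 kcal/mol.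

I keep the geometries and swap the level: with the saddle point and the minima on both sides kept as optimised at B3LYP-D3(BJ)/def2-SVP, the barrier in electronic energy above the reactant at its lowest located minimum in the gas phase comes to 33.3 kcal/mol at B3LYP-D3(BJ)/def2-SVP, 34.6 kcal/mol at PBE0-D3(BJ)/def2-TZVP, 37.6 kcal/mol at ωB97X-D/6-311+G(d,p), 39.2 kcal/mol at ωB97X-D/def2-TZVP and 39.2 kcal/mol at ωB97M-V/def2-TZVP.

Solvent comes at the end. For acetonitrile, going from the gas phase to a conductor-like polarizable continuum model of acetonitrile at B3LYP-D3(BJ)/def2-SVP, in electronic energy, lowers the barrier, counted from the reactant at its lowest located minimum, by 1.4 kcal/mol. The other acetonitrile model is next: going from the gas phase to the SMD (solvation model based on density) continuum model of acetonitrile at B3LYP-D3(BJ)/def2-SVP, in electronic energy, moves the barrier, counted from the reactant at its lowest located minimum, by 0.8 kcal/mol, which counts as about the same. For toluene, going from the gas phase to the SMD (solvation model based on density) continuum model of toluene at B3LYP-D3(BJ)/def2-SVP, in electronic energy, moves the barrier, counted from the reactant at its lowest located minimum, by 0.3 kcal/mol, which counts as about the same.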